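`CC[C@@H:6]1[CH:2]=[CH:7][CH2:4][N:5]=[N:8]1>>CC/[CH:6]=[CH:2]/[CH:7]=[CH2:4].[N:5]#[N:8]`

`c1cc([C@H:6]2[CH:2]=[CH:7][CH2:4][N:5]=[N:8]2)co1>>c1cc(/[CH:6]=[CH:2]/[CH:7]=[CH2:4])co1.[N:8]#[N:5]`

Read from left to right, both reactions drawn here are of one class: each is a retro-Diels-Alder loss of dinitrogen from a 3,6-dihydropyridazine to a diene.

One group is the single change between these two substrates: the ethyl member has an ethyl group on C6, and the 3-furyl member has a 3-furyl group on that same carbon, attached through a ring carbon of the furan. The 3-furyl group is a five-membered ring with one oxygen in it. Each substrate is a six-membered ring of four carbons and two nitrogens. Going round the ring, C6 is bonded to C2, C2 is double-bonded to C7, C7 is bonded to the methylene carbon C4, C4 is bonded to N5, N5 is double-bonded to N8, and N8 is bonded back to C6. In both members the same bonds change. Two bonds break, C6-N8 and C4-N5. C6-C2 rises to a double bond, C7-C4 rises to a double bond, and C2-C7 drops to a single bond. N5-N8 rises to a triple bond. The changed group therefore sits directly on C6, an atom of a breaking bond. The products are dinitrogen, from N5 and N8, and an open-chain diene running C4, C7, C2, C6, with a terminal methylene at C4 and the ethyl or 3-furyl group on C6.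

One set of geometries, from the gas phase, serves both media; the numbers compared are electronic energies at B3LYP-D3(BJ)/def2-SVP; a gap is called only where it is larger than 1.0 kcal/mol; either member's barrier starts from the reactant at its lowest located minimum.

In the gas phase one finds a barrier of 8.4 kcal/mol for the ethyl member and of 5.8 kcal/mol for the 3-furyl member; the 3-furyl member's is the lower by 2.6 kcal/mol.

For the ethyl member the barrier in a conductor-like polarizable continuum model of acetonitrile is 10.3 kcal/mol, for the 3-furyl member it is 6.6 kcal/mol; the gap is 3.7 kcal/mol, and the lower barrier is the 3-furyl member's.

The change from the gas phase to the conductor-like model of acetonitrile moves the ethyl member's barrier by +1.9 kcal/mol and the 3-furyl member's by +0.8 kcal/mol; with its sign, as the 3-furyl member's barrier less the ethyl member's, the gap reads -2.6 kcal/mol and then -3.7 kcal/mol: a move of 1.1 kcal/mol.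

With 315 pairs of 253 reactions of this class counted, barriers move by 1.9 kcal/mol in the median, gaps by 0.4 kcal/mol, each taken without its sign; in eight of ten pairs the gap moves by 0.8 kcal/mol at most; 144 of the pairs have a gap that is called in the gas phase: in the conductor-like model of acetonitrile the order is kept in 124 of these, turned round in 1 and too close to call in 19; this pair is among those counted.

Where a further pair of the class comes in, the gap in the gas phase carries over to the conductor-like model of acetonitrile as it is, within 0.8 kcal/mol in eight cases of ten; the barriers themselves move at least twice as far: 1.9 kcal/mol in the median against 0.4 kcal/mol; none of these numbers says how accurate the continuum model is.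

For this pair the gap's move is 1.1 kcal/mol: beyond the 0.8 kcal/mol that covers eight cases of ten; the pair's order holds: the 3-furyl member has the lower barrier in the gas phase and in the conductor-like model of acetonitrile.

How often such an estimate holds was counted on some computed cases of the class; for further cases it may hold less often.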